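`CC(C)[C:6]1=[CH:5][CH2:10][S:3](=O)(=O)[CH2:7][CH:2]=[C:9]1C`

Take C7-S3 and C10-S3, the two bonds that have to break in this reaction: `CC(C)[C:6]1=[CH:5][CH2:10][S:3](=O)(=O)[CH2:7][CH:2]=[C:9]1C>>CC(C)/[C:6](=[C:9](\C)[CH:2]=[CH2:7])[CH:5]=[CH2:10].O=[S:3]=O`.

As drawn, from left to right, this step is a cheletropic loss of sulfur dioxide from a 2,7-dihydrothiepine 1,1-dioxide to a hexa-1,3,5-triene whose middle double bond is cis along the chain. In the triene that forms, the chain runs cis through the middle double bond, so the two other groups on that bond, one of them a methyl group, stand cis to each other; whether the bond is labelled E or Z depends only on the priority ranks of its groups.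

What is the reactant? Look at `CC(C)[C:6]1=[CH:5][CH2:10][S:3](=O)(=O)[CH2:7][CH:2]=[C:9]1C`: you have a seven-membered ring of S3, C7, C2, C9, C6, C5 and C10. S3 carries two oxygen atoms and stands between the methylene carbons C7 and C10. C2 is double-bonded to C9, C5 is double-bonded to C6, and a single bond joins C9 to C6. What sits on those carbons? C9 bears a methyl group, C6 bears an isopropyl group, and C2 and C5 each bear one hydrogen.

Now the changes. C7-S3 and C10-S3 break, and S3 with its two oxygen atoms becomes `O=S=O`. C7-C2 rises to a double bond, and C5-C10 rises to a double bond. C9-C6 rises to a double bond too. C2-C9 drops to a single bond, and C6-C5 drops to a single bond. What is new in the triene `[CH2:7]=[CH:2]/[C:9](C)=[C:6](\[CH:5]=[CH2:10])C(C)C`? It is an open chain with methylene ends at C7 and C10, and its middle double bond, C9-C6, carries the methyl group and the isopropyl group.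

The two barriers told here count from the reactant at its lowest located minimum; in this class one molecule passes through the saddle point; all at B3LYP-D3(BJ)/def2-SVP in the gas phase, the geometries and harmonic frequencies too. The energy that vibrations keep at absolute zero, the zero-point energy, differs between starting point and saddle point: that difference is added to the electronic barrier. The electronic barrier of this step, 24.1 kcal/mol, becomes 21.0 kcal/mol with zero-point energy: the correction amounts to -3.1 kcal/mol. -2.7 kcal/mol is the median correction over 109 of the class's steps, and -3.0 kcal/mol to -2.5 kcal/mol holds four in five of them; the step told here lies under that range. Taking 2.7 kcal/mol off the electronic barrier of each of these steps gave the one with zero-point energy to within 0.3 kcal/mol in at least four cases in five: the margin to keep. On this step the rule predicts 21.4 kcal/mol, the calculation finds 21.0 kcal/mol, 0.4 kcal/mol away, outside the margin. With the geometries unchanged, a better level, ωB97M-V/def2-TZVP, gives this step an electronic barrier of 41.4 kcal/mol.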